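`C/[C:8]([O:5]N)=[C:7](\C)[CH:1]=O`

Take C1-O5, which has to form, and C7-C1 and C8-O5, which have to break, in this reaction: `C/[C:8]([O:5]N)=[C:7](\C)[CH:1]=O>>C[C:8]#[C:7]C.N[O:5][CH:1]=O`. In this step a carbon-oxygen bond forms, a carbon-carbon bond breaks, a carbon-oxygen bond breaks and a carbon-carbon double bond becomes a triple bond; the steps of its class, steps that start from one molecule, taken from a public data set and computed anew, all share this pattern of bonds between the same elements. The sorting looks at the changing bonds and at which of them share an atom, at nothing beyond in the molecule; the members hold up to 10 non-hydrogen atoms.

What are you looking at? The reactant is one open-chain molecule, an aldehyde with a carbon-carbon double bond between C7 and C8. What sits on those two carbons? C7 carries a methyl group and the formyl carbon C1, which bears one hydrogen and a doubly bonded oxygen. C8 carries a methyl group and O5, and O5 in turn carries an amino group. As drawn, the two methyl groups stand on the same side of the double bond, so C1 and O5 share the other side. Where do these changes meet? At the saddle point the reacting atoms C1, O5, C8 and C7 form a ring of four atoms. And what comes out, as you read the right-hand side? You get two molecules. One is `C[C:8]#[C:7]C`, in which C8-C7 rises to a triple bond with a methyl group at each end. The other is `N[O:5][CH:1]=O`, a formate ester of hydroxylamine, in which C1 now bears O5 in place of C7.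

Geometries from B3LYP-D3(BJ)/def2-SVP; on them electronic energies in the gas phase, barriers from the minimum at the reactant end of the path. This step's barrier reads 72.3 kcal/mol at B3LYP/def2-SVP and 72.8 kcal/mol at B3LYP-D3(BJ)/def2-SVP, a move by +0.5 kcal/mol. In its class, 87 steps computed alike, the same change comes to +0.1 kcal/mol in the median and to between -0.6 kcal/mol and +0.7 kcal/mol in eight of ten: this step lies inside that span. The class's median move is small, +0.1 kcal/mol, so it is the allowance that counts; for a next step computed alike expect the barrier at B3LYP-D3(BJ)/def2-SVP within 0.7 kcal/mol of its barrier at B3LYP/def2-SVP plus the class's median: in the class itself that held for eight of ten or more of the steps. If nothing is added, this step's barrier at B3LYP/def2-SVP is 0.5 kcal/mol off the one at B3LYP-D3(BJ)/def2-SVP; the class's median added gives a sum of 72.4 kcal/mol, 0.4 kcal/mol away: within the allowance. This step is itself among the 87 steps counted.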